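`C[N+:8]([CH-:4][C:7](C1CCC1)=[CH2:5])=[CH2:1]>>C[N:8]1[CH:4]=[C:7](C2CCC2)[CH2:5][CH2:1]1`

`CC(C)(C)O[C:7](=[CH2:5])[CH-:4][N+:8](C)=[CH2:1]>>CC(C)(C)O[C:7]1=[CH:4][N:8](C)[CH2:1][CH2:5]1`

The pair shown is made of two reactions of a single class: each time, from left to right as drawn, a 1,5-electrocyclisation of a C-vinyl azomethine ylide.

Both reactions start from the same open chain of five atoms, C1, N8, C4, C7 and C5, with a methylene carbon at each end. On the left-hand side, N8 carries the positive charge, a methyl group and a double bond to C1. C4 is a CH carbon with the negative charge, bonded to N8 and to C7, and C7 has a double bond to C5. On the right-hand side of each reaction stands a neutral five-membered ring, running N8, C4, C7, C5, C1 and back to N8. The right-hand side has one bond that the left-hand side lacks: C1-C5 forms and closes the ring. N8-C1 drops to a single bond, C7-C5 drops to a single bond, and C4-C7 rises to a double bond. The one group that changes stands on C7: the cyclobutyl member has a cyclobutyl ring joined through one of its carbons, and the tert-butoxy member has a tert-butoxy group joined through its oxygen. On both sides this group sits directly on C7, an atom whose bonds change. On the right-hand side, C7 is the ring carbon double-bonded to C4 and next to C5, one end of the new bond.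

Either member's reaction energy is a difference between the reactant and the product, each at its lowest located minimum: right-hand side less left-hand side; lower means further towards the negative; at 1.0 kcal/mol or less apart, two reaction energies are too close to call; the structures of reactants and products were optimised once, at B3LYP-D3(BJ)/def2-SVP, and both levels use them; the reaction energies compared are electronic ones, for the gas phase.

The cyclobutyl member's reaction energy at B3LYP/def2-SVP amounts to -39.9 kcal/mol, the tert-butoxy member's to -36.2 kcal/mol, so that the cyclobutyl member lies 3.7 kcal/mol lower.

The reaction energies at B3LYP-D3(BJ)/def2-SVP are -39.6 kcal/mol (the cyclobutyl member) and -35.6 kcal/mol (the tert-butoxy member), so that the cyclobutyl member lies 4.0 kcal/mol lower.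

The difference, the tert-butoxy member's reaction energy less the cyclobutyl member's, is itself a reaction energy: that of a formal exchange, the tert-butoxy member's reaction run forwards and the cyclobutyl member's run backwards.

On going from B3LYP/def2-SVP to B3LYP-D3(BJ)/def2-SVP the reaction energy of the cyclobutyl member shifts by +0.3 kcal/mol, the one of the tert-butoxy member by +0.6 kcal/mol; the difference reads +3.7 kcal/mol at B3LYP/def2-SVP and +4.0 kcal/mol at B3LYP-D3(BJ)/def2-SVP and so changes by 0.3 kcal/mol.

For this class the count runs over 154 pairs, which draw on 112 reactions: by size, reaction energies shift by 0.6 kcal/mol in the median and differences change by 0.2 kcal/mol; eight in ten differences change by no more than 0.8 kcal/mol; ranking is possible at B3LYP/def2-SVP for 129 pairs: at B3LYP-D3(BJ)/def2-SVP the ranking comes out the same in 126, opposite in none, too close to call in 3; the pairs counted for the class include this pair.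

For a pair of the class that was not counted, carry the difference at B3LYP/def2-SVP over unchanged; eight times out of ten the difference at B3LYP-D3(BJ)/def2-SVP lies within 0.8 kcal/mol of that; in 126 of the 129 ranked pairs the lower member stays the same; single reaction energies are shifted at least twice as much, 0.6 kcal/mol against 0.2 kcal/mol in the median; the accuracy of either level is not what these counts test.

Carried over unchanged, this pair's difference would be off by 0.3 kcal/mol, within the 0.8 kcal/mol allowed; and the cyclobutyl member keeps the lower reaction energy from B3LYP/def2-SVP to B3LYP-D3(BJ)/def2-SVP.

How often such an estimate holds was counted on some computed cases of the class; for further cases it may hold less often.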